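`C[C:6]#[N+:8][O-:9].CN(c1ccc(C(F)(F)F)cc1)[C:1]#[N:3]>>CN(c1ccc(C(F)(F)F)cc1)[c:1]1[o:9][n:8][c:6](C)[n:3]1`

`N#C[C:6]#[N+:8][O-:9].CN(c1ccc(C(F)(F)F)cc1)[C:1]#[N:3]>>CN(c1ccc(C(F)(F)F)cc1)[c:1]1[o:9][n:8][c:6](C#N)[n:3]1`

As drawn, from left to right, either reaction is a 1,3-dipolar cycloaddition of a nitrile oxide to a cyano group.

One group separates the two reactions: on C6, the carbon of the nitrile oxide, the methyl member carries a methyl group and the cyano member a cyano group. The rest of the nitrile oxide is alike in both, a chain of C6, N8 and O9 in which C6-N8 is drawn as a triple bond, N8 bears a positive formal charge and O9 a negative one. The partner is one and the same molecule in both members, a cyanamide. Its amino nitrogen carries a methyl group, a phenyl ring with a trifluoromethyl group at the opposite ring position, and the cyano group whose carbon is C1 and whose nitrogen is N3. That cyano group is the one that reacts; the cyano group on C6 of the cyano member appears unchanged in its product. Two bonds form, C6-N3 and O9-C1, and no bond breaks as drawn. The varied group stands directly on a reacting atom, C6, one end of the new bond to N3. Each product is an oxadiazole, a neutral ring of five atoms in the sequence C1, O9, N8, C6, N3. In it C1 bears the amino nitrogen with its methyl group and phenyl ring, and C6 bears the varied group.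

The level B3LYP-D3(BJ)/def2-SVP and the gas phase apply to every barrier here; at 1.0 kcal/mol or less a gap counts as too close to call; both kinds of energy rest on the geometries computed at B3LYP-D3(BJ)/def2-SVP, and the harmonic frequencies are computed there too; either member's barrier starts from the separated molecules; to get the zero-point-corrected energy, the harmonic vibrations' zero-point energy is added to the electronic energy.

In electronic energy, the methyl member has a barrier of 8.1 kcal/mol and the cyano member one of 11.5 kcal/mol; between the two lies a gap of 3.4 kcal/mol, the methyl member being the lower.

In the zero-point-corrected energy the barrier is 9.0 kcal/mol for the methyl member and 11.5 kcal/mol for the cyano member; the gap is 2.5 kcal/mol, and the lower barrier is the methyl member's.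

Between electronic energy and the zero-point-corrected energy the two barriers move by +0.9 kcal/mol (the methyl member) and 0.0 kcal/mol (the cyano member); the cyano member's barrier less the methyl member's makes a gap of +3.4 kcal/mol before the change and of +2.5 kcal/mol after, a move of 0.9 kcal/mol.

Among 61 counted pairs that 47 reactions of the class form, a single barrier moves by a median of 0.8 kcal/mol, the gap of a pair by a median of 0.3 kcal/mol, signs left aside; eight of ten gaps stay within 0.6 kcal/mol; taken over the 45 pairs whose gap is called in electronic energy: the same order in the zero-point-corrected energy in 45, the other order in none, too close to call in none; this pair is one of those counted.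

When a further pair of the class is taken up, what the gap is in electronic energy serves as the estimate in the zero-point-corrected energy, and eight of ten stay within 0.6 kcal/mol of that; a single barrier is another matter: its median move, 0.8 kcal/mol, is at least twice the gap's, 0.3 kcal/mol; none of these numbers says how accurate the harmonic treatment is.

Worked on this pair: a move of 0.9 kcal/mol, beyond the allowance of 0.6 kcal/mol; the pair's order holds: the methyl member has the lower barrier in electronic energy and in the zero-point-corrected energy.

How often such an estimate holds was counted on some computed cases of the class; for further cases it may hold less often.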